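Start at the reactant end of the path, before any bond has started to change, with the reaction as drawn: `Fc1cccc(C[CH:8]=[O+:7][BH3-:1])c1>>Fc1cccc(C[CH2:8][O:7][BH2:1])c1`. As drawn, from left to right, this step is a hydride shift from boron to carbon in the Lewis adduct of a borane and a carbonyl compound.

The reactant, `[BH3-:1][O+:7]=[CH:8]Cc1cccc(F)c1`, is a borane held on the oxygen of an aldehyde. Boron B1 carries three hydrogens, H1 among them, and its fourth bond goes to O7. As drawn, B1 bears a formal negative charge and O7 a formal positive one. O7 is joined by a double bond to C8, the aldehyde carbon. C8 carries one hydrogen of its own and, on its other side, a methylene group. That methylene group links the aldehyde end of the molecule to a six-membered benzene ring, and the ring carries one fluorine, meta to the chain. Three things sit on C8: its hydrogen, the methylene group and O7. Hydrogens and O7 are all that sit on B1.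

Now compare the two ends of the step. The product, `[BH2:1][O:7][CH2:8]Cc1cccc(F)c1`, is an alkoxyborane with no formal charges. B1 and C8 are both bonded to O7 in the reactant, so H1 moves between two atoms that flank the same oxygen, within the one molecule. H1-C8 forms and B1-H1 breaks: one new bond, one bond lost. C8-O7 drops to a single bond. C8 ends with two hydrogens, its own and the former H1, and it is now a methylene group as well, bonded to O7 and to the methylene group that was already there. B1 keeps O7 and two hydrogens, which leaves it with three bonds where the reactant has four. B1-O7 is drawn as a single bond at both ends of the step. O7 has the same two neighbours on both sides, B1 and C8. The product is an open chain running from the ring through the two methylene groups to O7 and on to B1. The benzene ring, its fluorine and the bond from the ring to the chain are drawn the same on both sides, and none of them is among the bonds that change.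

A bond's progress is the share made of its change in Wiberg bond order from end to end of the path; the energies, electronic, in the gas phase, at B3LYP-D3(BJ)/def2-SVP, count from the minimum at the reactant end of the path. The barrier comes to 15.5 kcal/mol, the reaction energy to -38.5 kcal/mol. The saddle point in numbers: H1-C8 2.11 Å (bond order 0.06) and B1-H1 1.24 Å (bond order 0.89). The 85 steps of its class, computed alike, have a median of 10% for how far the two forming and breaking bonds have come at the saddle point, and eight of ten lie between 4% and 14%; here it is 5% on the mean: this step lies at the lower edge of that span, within a point of its end. These steps split at their median reaction energy, -37.5 kcal/mol: the more downhill half has its saddle points at a median of 12%, the other half at 10%: 2 points apart, the more downhill half the further along, but step by step the tie is weak (a correlation of -0.16 between reaction energy and progress; short of -0.50): in this class the two halves do not part clearly; this step is of the more downhill half. Three classes, computed alike and ordered by their median reaction energies, each with that median and, behind it, the median of how far the bonds have come at its saddle points: this step's class, 85 steps: -37.5 kcal/mol, 10%; a 1,3-shift of a silyl group from carbon to oxygen, 56 steps: -7.7 kcal/mol, 54%; a cheletropic loss of sulfur dioxide from a 3-sulfolene to a diene, 485 steps: +1.0 kcal/mol, 54%. On a next step of this step's class allow for 6 points to either side of the class's median: eight of ten or more of its steps lie within that. At the more reliable ωB97M-V/def2-TZVP the median reaction energy for the cheletropic loss of sulfur dioxide from a 3-sulfolene to a diene would be about +14 kcal/mol in place of +1.0 kcal/mol.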